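`[cH:11]1[cH:10][cH:3][n:4][n:8][cH:1]1.C/[CH:7]=[CH:2]/C(F)(F)F>>C[C@H:7]1[C@@H:3]2[CH:10]=[CH:11][C@@H:1]([N:8]=[N:4]2)[C@@H:2]1C(F)(F)F`

`[cH:11]1[cH:10][cH:3][n:4][n:8][cH:1]1.C/[CH:7]=[CH:2]/C=O>>C[C@H:7]1[C@@H:3]2[CH:10]=[CH:11][C@@H:1]([N:8]=[N:4]2)[C@@H:2]1C=O`

The two reactions shown share their class: either one, taken from left to right as drawn, is a Diels-Alder reaction of an azine with an alkene or allene.

The single change between the two structures stands on C2: the trifluoromethyl member carries a trifluoromethyl group there, the formyl member a formyl group. The left-hand side of each reaction holds two molecules: a six-membered ring of C1, C11, C10, C3, N4 and N8, with N4 and N8 adjacent, and an open-chain alkene with the double bond C7-C2 and a methyl group on C7. The right-hand side of each holds one bicyclic molecule, with C3 and C1 as bridgeheads, linked by three bridges of two atoms each: C10 and C11, N4 and N8, C7 and C2. In both members two bonds form, C3-C7 and C1-C2. The double bond C7-C2 drops to a single bond. C3-N4, N8-C1, C10-C3 and C11-C1, bonds of the ring on the left-hand side, are single bonds on the right-hand side, while C11-C10 and N4-N8 are double bonds there. Every pair of atoms bonded on the left-hand side remains bonded on the right-hand side. The changed group sits directly on an atom whose bonds change: on the left-hand side C2 is a carbon of the double bond, and on the right-hand side C2 holds the new bond C1-C2.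

Which member has the lower, that is the more negative, reaction energy is said only for differences above 1.0 kcal/mol; neither the kind of energy nor the medium changes: each number is an electronic reaction energy in the gas phase; one definition serves both members: right-hand side less left-hand side, taken between the separate, relaxed molecules of the two sides; the four numbers rest on the structures optimised at B3LYP-D3(BJ)/def2-SVP. At B3LYP/def2-SVP the reaction energy of the trifluoromethyl member is 0.1 kcal/mol and that of the formyl member 6.0 kcal/mol, so that the trifluoromethyl member lies 5.9 kcal/mol lower. For the reaction energy at B3LYP-D3(BJ)/def2-SVP the calculation returns -9.8 kcal/mol for the trifluoromethyl member and -3.6 kcal/mol for the formyl member: a difference of 6.2 kcal/mol, and the trifluoromethyl member lies lower. The formyl member's reaction energy less the trifluoromethyl member's equals the energy of an exchange on paper, in which the formyl member's reaction runs forwards and the trifluoromethyl member's backwards. As the level changes, the trifluoromethyl member's reaction energy shifts by -9.9 kcal/mol, the formyl member's by -9.6 kcal/mol; that takes the difference from +5.9 kcal/mol to +6.2 kcal/mol: a change of 0.3 kcal/mol. Within the class (319 counted pairs from 277 reactions), the median sizes are 10.3 kcal/mol for the shift of a reaction energy and 1.0 kcal/mol for the change of a difference; in eight pairs out of ten the change stays at 2.0 kcal/mol or less; 261 pairs can be ranked at B3LYP/def2-SVP, and at B3LYP-D3(BJ)/def2-SVP the ranking is unchanged in 209, reversed in 1 and lost, as too close, in 51; the pairs counted for the class include this pair. If a further pair from the class is to be judged, the difference at B3LYP/def2-SVP is kept as the estimate at B3LYP-D3(BJ)/def2-SVP, with 2.0 kcal/mol either way covering eight cases out of ten; the ranking is kept in 209 of 261 ranked pairs; single reaction energies are shifted at least twice as much, 10.3 kcal/mol against 1.0 kcal/mol in the median; the counts compare one setting with the other and give no verdict on either level. This pair: a change of 0.3 kcal/mol in the difference, within the 2.0 kcal/mol that covers eight pairs in ten; at B3LYP/def2-SVP as at B3LYP-D3(BJ)/def2-SVP, the lower reaction energy belongs to the trifluoromethyl member.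

How often such an estimate holds was counted on some computed cases of the class; for further cases it may hold less often.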